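Start at the reactant end and take nothing on trust. Two molecules lie side by side: the azide `COC[N:7]=[N+:3]=[N-:2]` and the nitroalkene `C[C:5]([N+](=O)[O-])=[CH2:8]`. In the azide, N7 carries the methoxymethyl group and is joined to N3, the nitrogen drawn with the positive charge; N3 is joined to N2, the terminal nitrogen drawn with the negative charge. In the alkene, C5 carries a methyl group and the nitro group, and C8 is a plain methylene end.

The product is `COC[N:7]1[N:3]=[N:2][CH2:8][C@:5]1(C)[N+](=O)[O-]`. Reading it against the reactants shows what has to happen. N7-C5 forms and N2-C8 forms, so a ring closes. C5-C8 drops to a single bond, and N7-N3 drops to a single bond. The reacting atoms N7, N3, N2, C8 and C5 make up a ring of five atoms at the transition state.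

The drawing leaves several things open. Does the path run through in a single sweep, or does it pause? Where on it does the transition state lie? How high is the climb? And how do the two new bonds stand at a given point of the path?

Two conventions have to be fixed so that any number means something. On the one hand, bond orders are Wiberg bond orders in the IAO basis and charges are IAO charges. On the other, energies are given in electronic energy at B3LYP-D3(BJ)/def2-SVP in the gas phase, unless something else is named, and a barrier is counted from the complex of the two partners.

On the form of the path, the path runs in one stage. As to the place of the top, the transition state lies at 44% of the stretch of the path in which the bonds change. What has to be known next is the height itself: the computed path has a barrier in electronic energy above the complex of the two partners at B3LYP-D3(BJ)/def2-SVP in the gas phase that comes to 20.4 kcal/mol. A sceptic asks for a second opinion on the same geometry, and the single-point calculation returns a barrier in electronic energy above the complex of the two partners at ωB97M-V/def2-TZVP//B3LYP-D3(BJ)/def2-SVP in the gas phase that comes to 24.2 kcal/mol.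

Now walk along the path and look at the two contacts between the partners, nitrogen to carbon at each end of the alkene. What are their lengths and bond orders at the middle of the stretch, and what is the energy there? In the calculation, 50% into the stretch of the path in which the bonds change, the electronic energy at B3LYP-D3(BJ)/def2-SVP in the gas phase stands at 19.9 kcal/mol above the complex of the two partners; N7-C5 is 2.08 Å long (bond order 0.38), N2-C8 is 1.95 Å long (0.53).

A separate marker exists for each new bond. For the one at the substituted carbon, N7-C5 is half changed at 61% of the stretch of the path in which the bonds change. For the one at the methylene end, N2-C8 is half changed at 48% of that stretch.

What remains is the product end. Look again at the same two bonds, now as members of the closed ring, and at where the energy stands against the starting complex: 96% into the stretch of the path in which the bonds change, the electronic energy at B3LYP-D3(BJ)/def2-SVP in the gas phase stands at 10.9 kcal/mol below the complex of the two partners; N7-C5 is 1.56 Å long (bond order 0.91), N2-C8 is 1.49 Å long (0.98).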